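`C[N:1]1[C:7](=[O:4])[C:8](=O)[C:6](Cl)=[C:2]1c1c(F)c(F)c(F)c(F)c1F>>C/[N:1]=[C:2](\c1c(F)c(F)c(F)c(F)c1F)[C:6](Cl)=[C:8]=O.[C-:7]#[O+:4]`

`C[Si](C)(C)[C:2]1=[C:6](Cl)[C:8](=O)[C:7](=[O:4])[N:1]1C>>C[Si](C)(C)/[C:2](=[N:1]\C)[C:6](Cl)=[C:8]=O.[C-:7]#[O+:4]`

One class holds both reactions shown: taken from left to right as drawn, either one is a loss of carbon monoxide from a pyrrole-2,3-dione to an imidoylketene.

The single change between the two structures is the group on C2: a pentafluorophenyl group in the pentafluorophenyl member, a trimethylsilyl group in the trimethylsilyl member. The left-hand side of each member is one molecule built on a five-membered ring. Around that ring run N1, C2, C6, C8 and C7; C7 carries O4, C8 carries a second carbonyl oxygen, and C6 carries a chlorine atom. The right-hand side of each member holds two molecules: the open-chain imidoylketene, which keeps N1, C2, C6 and C8, and carbon monoxide, made up of C7 and O4. Two bonds of the ring are gone on the right-hand side, N1-C7 and C7-C8, and the ring is open. N1-C2 rises to a double bond, and C8-C6 rises to a double bond. C6-C2 drops to a single bond. C7-O4, a double bond on the left-hand side, is drawn as a triple bond on the right-hand side. The changed group stands on C2 on both sides, and C2 is itself an atom whose bonds change, as the shared end of N1-C2 and C6-C2. The broken bonds are further off: N1-C7 starts at N1, next to C2, and C7-C8 lies one atom beyond it in the ring.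

The four numbers rest on the structures optimised at B3LYP-D3(BJ)/def2-SVP, on which the harmonic frequencies are computed at the same level; two reaction energies within 1.0 kcal/mol of each other are too close to call; otherwise the more negative one is named as the lower; one definition serves both members: right-hand side less left-hand side, taken between the separate, relaxed molecules of the two sides; only the kind of energy changes; level and medium stay B3LYP-D3(BJ)/def2-SVP and the gas phase; the conditions behind a free energy are an ideal gas at 1 atm for each molecule, and 298.15 K; where one molecule becomes two, vibration is traded for the free motion of a further molecule, and the entropy so gained puts the reaction energy in free energy below the electronic one.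

In electronic energy the pentafluorophenyl member shows a reaction energy of 43.8 kcal/mol, the trimethylsilyl member one of 50.9 kcal/mol: a difference of 7.1 kcal/mol, and the pentafluorophenyl member lies lower.

In free energy, 27.1 kcal/mol is computed as the reaction energy of the pentafluorophenyl member, 33.3 kcal/mol as that of the trimethylsilyl member; the two differ by 6.2 kcal/mol, with the pentafluorophenyl member the lower.

The difference, the trimethylsilyl member's reaction energy less the pentafluorophenyl member's, is what a formal exchange would cost or give: the trimethylsilyl member's reaction forwards together with the pentafluorophenyl member's backwards.

The pentafluorophenyl member's reaction energy shifts by -16.7 kcal/mol between electronic energy and free energy; the trimethylsilyl member's shifts by -17.6 kcal/mol; the difference reads +7.1 kcal/mol in electronic energy and +6.2 kcal/mol in free energy and so changes by 0.9 kcal/mol.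

From 158 reactions of this class 252 pairs were formed and counted: a reaction energy shifts by 16.5 kcal/mol in the median, a difference by 0.4 kcal/mol (sizes only); eight in ten differences change by 0.9 kcal/mol at most; a lower member is named in electronic energy in 196 pairs; in free energy that member stays lower in 190, gives way in none, and the call is too close in 6; the pairs counted for the class include this pair.

For one more pair from the class, no correction is applied: the difference in electronic energy is taken over in free energy, and eight times out of ten that misses by 0.9 kcal/mol or less; the ranking is kept in 190 of 196 ranked pairs; a difference changes by 0.4 kcal/mol in the median, a reaction energy on its own shifts by 16.5 kcal/mol: at least twice as much; what is measured is the change of the kind of energy, not the error of the harmonic treatment.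

This pair's own difference changes by 0.9 kcal/mol between the two settings, within the rule's 0.9 kcal/mol; in electronic energy as in free energy, the lower reaction energy belongs to the pentafluorophenyl member.

How often such an estimate holds was counted on some computed cases of the class; for further cases it may hold less often.

The electronic reaction energies are better taken from ωB97M-V/def2-TZVP, which on the same geometries gives +33.5 kcal/mol for the pentafluorophenyl member and +41.0 kcal/mol for the trimethylsilyl member.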